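Question: for the step `Fc1cc(F)cc([C:5]([O:6][CH2:1][C:4]#[CH:7])=[CH2:2])c1>>Fc1cc(F)cc([C:5](=[O:6])[CH2:2][CH:7]=[C:4]=[CH2:1])c1`, what happens along the path, where does the transition state lie and how high is the barrier?

C5 carries the difluorophenyl ring. It is also bonded to O6 and, by a double bond, to the methylene end C2. O6 is bonded to the methylene carbon C1, and C1 is bonded to C4. C4 and the terminal carbon C7 share a triple bond. The atoms C2, C5, O6, C1, C4 and C7 form one chain, and at the transition state they form a ring of six atoms. C2-C7 forms and O6-C1 breaks. C5-O6 rises to a double bond, C2-C5 drops to a single bond, and the drawn product has a ketone at C5 and an allene across C7, C4 and C1.

The step drawn here, read from left to right, is a propargyl Claisen-type [3,3]-sigmatropic rearrangement to an allene.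

From the structures one would expect no intermediate, since the chain is neutral and offers no leaving group. Both bond changes should be coupled through a single cyclic transition state, and the path should run in one stage through one barrier. The forecaster reasoned that the aryl group on C5 should stabilize positive character at C5 and O6 as O6-C1 stretches (a mistaken premise, since stretching that bond tends to leave the oxygen side enolate-like and partly negative), so cleavage of O6-C1 should come before formation of C2-C7. The forecaster expected the alkyne to distort reluctantly, which would make the new bond lag. Formation of the conjugated carbonyl should pull the transition state toward the reactant side, but the forecaster judged it central. The forecaster reasoned that the aryl group should lower the barrier a little and that the alkyne should raise it slightly.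

For the numbers, unless something else is named, an energy here is an electronic energy at B3LYP-D3(BJ)/def2-SVP in the gas phase, and a barrier is counted from the minimum at the reactant end of the path. Bond orders are Wiberg bond orders in the IAO basis.

The bonds to look at are C2-C7 and O6-C1: at 2% of the stretch of the path in which the bonds change the electronic energy at B3LYP-D3(BJ)/def2-SVP in the gas phase is 12.2 kcal/mol above the minimum at the reactant end of the path, with C2-C7 at 2.63 Å (bond order 0.05), O6-C1 at 1.47 Å (0.88).

Where does the transition state lie? The transition state lies at 40% of the stretch of the path in which the bonds change. The blind forecast that the transition state would be central does not hold: judged by how far the bond changes have come at the transition state, 36% on average (under 40% early, over 60% late), the transition state is early; the per cent of the stretch says where it lies on the way, which is another measure.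

How high is the barrier? The calculation gives a 27.2 kcal/mol barrier in electronic energy above the minimum at the reactant end of the path at ωB97M-V/def2-TZVP//B3LYP-D3(BJ)/def2-SVP in the gas phase. The path itself has a 22.0 kcal/mol barrier in electronic energy above the minimum at the reactant end of the path at B3LYP-D3(BJ)/def2-SVP in the gas phase. The blind forecast of 29.0 kcal/mol for the barrier in electronic energy above the minimum at the reactant end of the path at B3LYP-D3(BJ)/def2-SVP in the gas phase was 7.0 kcal/mol too high.

In what sequence do C2-C7 and O6-C1 change? The blind forecast that O6-C1 would change before C2-C7 along the path is one that the numbers lean against: the bond orders on the descent put C2-C7 ahead, though not by enough on every measure for a firm call. The forecast that the path would run in one stage holds: the path runs in one stage.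

On the descent, the bonds to look at are again C2-C7 and O6-C1: at 49% of the stretch of the path in which the bonds change the electronic energy at B3LYP-D3(BJ)/def2-SVP in the gas phase is 20.1 kcal/mol above the minimum at the reactant end of the path, with C2-C7 at 1.94 Å (bond order 0.57), O6-C1 at 1.75 Å (0.50).

The point at 49% of that stretch is not the path's end: its energy stands 49.1 kcal/mol above the minimum at the product end of the path. The step has a reaction energy of -29.0 kcal/mol in electronic energy between the minima at the two ends of the path at B3LYP-D3(BJ)/def2-SVP in the gas phase.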